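The forecaster thought first of what sits at each end of the arrow. I write that arrow down: `CC(C)C[C:2](=[O:1])/[CH:6]=[CH:8]\[O:7][SiH3:5]>>CC(C)C/[C:2]([O:1][SiH3:5])=[CH:6]/[CH:8]=[O:7]`. The step drawn here, read from left to right, is a 1,5-shift of a silyl group between the two oxygens of a silyl enol ether of a 1,3-dicarbonyl compound.

I read the left side atom by atom. Si5 sits on O7, and it carries three hydrogens. O7 sits on C8. C8 carries one hydrogen and is double-bonded to C6. C6 is joined to C2. C2 bears O1 as a carbonyl oxygen and also carries the isobutyl group. Now the right side. Si5 sits on O1, and C8 ends in a carbonyl with O7 as its oxygen. I commit to that reading. O1-Si5 forms. O7-Si5 breaks. The chain between the two oxygens changes as well. C2-C6 rises to a double bond. C8-O7 rises to a double bond. O1-C2 drops to a single bond. C6-C8 drops to a single bond. I can read each of these straight off the drawing. Nothing here needs a number yet.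

What did the forecaster make of this? The forecaster pictured O1 attacking silicon as O7 departed. It pictured a pentacoordinate silicon at the transition state, with both oxygens in apical-like positions. It reasoned that silicon would expand its coordination readily. It judged that a silyl group carrying only hydrogens would reach that geometry easily. The forecaster inferred the height of the barrier from that ease. Both silicon-oxygen distances should stretch past a normal single bond at the transition state. The forecaster expected O1-Si5 to come out longer than O7-Si5. It reasoned that the product would lie slightly above the reactant. The forecaster concluded that the transition state would be central.

Now the calculation, one question at a time. My question here is the distance at silicon. I take the oxygen that gives silicon up. The optimised structure has O7-Si5 measuring 1.72 Å at the reactant end of the path. Then I see O7-Si5 measuring 1.91 Å at the transition state. The forecast of 1.90 Å for O7-Si5 proved 0.01 Å too short, which counts as a hit.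

Now the oxygen that takes silicon on. Here I write down O1-Si5 measuring 1.72 Å at the product end of the path. Then comes O1-Si5 measuring 1.91 Å at the transition state. The forecast of 1.96 Å for O1-Si5 proved 0.05 Å too long, which counts as a hit. I put the pair next to each other. O1-Si5 at the transition state, 1.91 Å, and O7-Si5, 1.91 Å, are about the same.

Distances are settled, and I move to bonds as orders. I need the scale stated. Bond orders are Wiberg bond orders in the IAO basis and charges are IAO charges, at B3LYP-D3(BJ)/def2-SVP. Back at silicon, I write an O1-Si5 bond order of 0.47 at the transition state and an O7-Si5 bond order of 0.47. The carbon chain has a C2-C6 bond order of 1.33 and a C6-C8 bond order of 1.41. The two carbon-oxygen bonds of the chain carry a C8-O7 bond order of 1.42 and an O1-C2 bond order of 1.40.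

I check the charges too, each atom at both points. The oxygen receiving silicon gives O1 with a charge of -0.44 e at the reactant end of the path beside O1 with a charge of -0.47 e at the transition state. For the other oxygen I have O7 with a charge of -0.52 e at the reactant end of the path beside O7 with a charge of -0.46 e at the transition state. Silicon itself appears as Si5 with a charge of 0.86 e at the reactant end of the path beside Si5 with a charge of 0.84 e at the transition state.

How far along is each bond? O1-Si5 stands at 60% of its change in bond order. O7-Si5 stands at 41% of its change in bond order. For the pair, on average the two forming and breaking bonds stand at 50% of their change in bond order. The remaining measure here is a synchronicity of 0.81 at the transition state. The blind forecast that the transition state would be central holds: the saddle point is central.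

How many stages does the path have? The path runs in one stage.

Energies remain, and I fix the convention for them. What follows is electronic energy at ωB97X-D/def2-TZVP on geometries from B3LYP-D3(BJ)/def2-SVP in the gas phase, with each barrier counted from the minimum at the reactant end of the path, wherever nothing else is named. For the whole step the calculation gives a reaction energy of 1.2 kcal/mol at ωB97X-D/def2-TZVP//B3LYP-D3(BJ)/def2-SVP in the gas phase, in electronic energy, between the minima at the two ends of the path.

What does a surrounding medium do to the climb? At B3LYP-D3(BJ)/def2-SVP, in electronic energy, the SMD (solvation model based on density) continuum model of toluene in place of the gas phase moves the barrier, counted from the minimum at the reactant end of the path, by 0.7 kcal/mol: the two values count as about the same. At B3LYP-D3(BJ)/def2-SVP, in electronic energy, the SMD (solvation model based on density) continuum model of acetonitrile in place of the gas phase lowers the barrier, counted from the minimum at the reactant end of the path, by 1.7 kcal/mol.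

Only the height itself is left. Level after level on the same structures (the saddle point and the minima on both sides, from B3LYP-D3(BJ)/def2-SVP), the barrier in electronic energy above the minimum at the reactant end of the path in the gas phase reads 5.1 kcal/mol at B3LYP-D3(BJ)/def2-SVP, 5.6 kcal/mol at B3LYP-D3(BJ)/def2-TZVP, 5.7 kcal/mol at M06-2X/def2-TZVP, 4.0 kcal/mol at PBE0-D3(BJ)/def2-TZVP and 5.7 kcal/mol at ωB97X-D/def2-TZVP. The blind forecast of 18.0 kcal/mol for the barrier in electronic energy above the minimum at the reactant end of the path at ωB97X-D/def2-TZVP//B3LYP-D3(BJ)/def2-SVP in the gas phase proved 12.3 kcal/mol too high.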